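When `C[Si](C)(C)C=[N+]=[N-]` adds to `C#CCC(=O)OC`, which of the two possible orientations has the lower barrier in the calculation, and how do the two transition states differ?

Both paths start from the same two molecules. In `C[Si](C)(C)[CH:9]=[N+:7]=[N-:1]` the reacting chain runs C9, N7, N1: C9 bears the trimethylsilyl group and one hydrogen, N7 stands in the middle, and N1 is the terminal nitrogen. In `COC(=O)C[C:6]#[CH:3]` the triple bond joins C3, the terminal carbon with its hydrogen, to C6, which bears the methylene group leading to the methyl ester.

The paths differ in which end meets which. The substituted carbon at nitrogen path is `C[Si](C)(C)[CH:9]=[N+:7]=[N-:1].COC(=O)C[C:6]#[CH:3]>>COC(=O)C[C:6]1=[CH:3][C@H:9]([Si](C)(C)C)[N:7]=[N:1]1`: C9-C3 forms and N1-C6 forms. The substituted carbon at carbon path is `C[Si](C)(C)[CH:9]=[N+:7]=[N-:1].COC(=O)C[C:6]#[CH:3]>>COC(=O)C[C:6]1=[CH:3][N:1]=[N:7][C@@H:9]1[Si](C)(C)C`: C9-C6 forms and N1-C3 forms. On both paths C9-N7 drops to a single bond, and the triple bond of the alkyne becomes a double bond. Each product holds a ring of five atoms. In the product of the substituted carbon at nitrogen path, C3 stands between C9 and C6. In the product of the substituted carbon at carbon path, C9 and C6 are bonded directly, and the silyl group and the ester chain are borne by neighbouring ring atoms.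

At each transition state the reacting atoms form a ring of five atoms. What charge do the two alkyne carbons carry there, how high is each barrier, and what separates the two saddle points?

Charges come up at once, and for these the bond orders are of Wiberg's kind, in the IAO basis and the charges are IAO charges, at B3LYP-D3(BJ)/def2-SVP. Taking the orientation with N1 meeting the substituted carbon, the terminal carbon and the substituted carbon carry a charge of -0.24 e on C3 at the transition state of the substituted carbon at nitrogen path and a charge of -0.06 e on C6. In the rival orientation, the substituted carbon and the terminal carbon carry a charge of -0.07 e on C6 at the transition state of the substituted carbon at carbon path and a charge of -0.25 e on C3.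

Now the barriers, for which unless something else is named, barriers are counted from the separated molecules and given in electronic energy, in the gas phase, at ωB97M-V/def2-TZVP//B3LYP-D3(BJ)/def2-SVP. Setting the two saddle points side by side, going from the substituted carbon at nitrogen path to the substituted carbon at carbon path raises the barrier in electronic energy above the separated molecules at ωB97M-V/def2-TZVP//B3LYP-D3(BJ)/def2-SVP in the gas phase by 1.9 kcal/mol, from 15.4 kcal/mol to 17.3 kcal/mol. As for the verdict, the substituted carbon at nitrogen path is favoured over the substituted carbon at carbon path, of the paths computed.

What separates the two transition states? Where do they stand along their paths? The transition state is early in both paths. How do they compare in overall progress and in the charges on C9 and N1? The two paths are about the same in the mean share of their change in bond order that the two forming bonds have made, the charge on C9 and the charge on N1, all at the transition state. How evenly do the two forming bonds progress on each path? The synchronicity at the transition state of the substituted carbon at nitrogen path, 0.84, is smaller than that at the transition state of the substituted carbon at carbon path, 0.91.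

And the two products, measured against the starting molecules? The reaction energy in electronic energy between the separate, relaxed molecules of the two sides at ωB97M-V/def2-TZVP//B3LYP-D3(BJ)/def2-SVP in the gas phase on the substituted carbon at nitrogen path, -60.5 kcal/mol, is lower than that on the substituted carbon at carbon path, -59.2 kcal/mol.

How far does the gap between the barriers hang on the method? The barrier in electronic energy above the separated molecules at B3LYP-D3(BJ)/def2-SVP in the gas phase on the substituted carbon at carbon path, 11.8 kcal/mol, is higher than that on the substituted carbon at nitrogen path, 10.5 kcal/mol.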